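`CCC[S:8][O:7][CH2:6][C:3]#[C:9]c1ccccc1`

C9-S8 and C6-O7 are the two bonds to be made and broken in `CCC[S:8][O:7][CH2:6][C:3]#[C:9]c1ccccc1>>CCC[S@:8](=[O:7])[C:9](c1ccccc1)=[C:3]=[CH2:6]`. The step drawn here, read from left to right, is a [2,3]-sigmatropic rearrangement of a propargylic sulfenate to an allenyl sulfoxide.

Which of the two is new, and which is gone? C9-S8 is the new bond on the product side, joining sulfur to the alkyne carbon that bears the phenyl ring. C6-O7 is gone from the product side.

What is the molecule on the reactant side? It is an open chain: a propyl group on S8, S8 singly bonded to O7, O7 bonded to the methylene carbon C6, and C6 bonded to C3. C3 is joined by a triple bond to C9, which carries the phenyl ring.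

What is the molecule on the product side? It is an allene with C9, C3 and C6 in a row. C9 bears the phenyl ring and the sulfur, and C6 is a methylene end with two hydrogens. S8 bears the propyl group, O7 and C9, and is drawn as a stereocentre.

What becomes of the bonds between atoms that stay joined? O7-S8 rises to a double bond. C3-C6 rises to a double bond. C9-C3, a triple bond in the reactant, is a double bond in the product.

Each reaction energy is taken between the reactant and the product, each at its lowest located minimum; the energies are electronic, in the gas phase; both levels are run on one set of geometries, from B3LYP-D3(BJ)/def2-SVP.

From B3LYP-D3(BJ)/def2-SVP to B3LYP-D3(BJ)/def2-TZVP this step's reaction energy goes from 7.1 kcal/mol to -4.9 kcal/mol, a shift of -12.0 kcal/mol; the two levels give the reaction energy opposite signs.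

Among the 89 steps counted for this class, shifts run from -12.8 kcal/mol to -11.3 kcal/mol in eight cases of ten, with a median of -11.8 kcal/mol; this step, one of those counted, lies inside that span.

As to a further step of the class, take 11.8 kcal/mol off the value at B3LYP-D3(BJ)/def2-SVP, and the result estimates its reaction energy at B3LYP-D3(BJ)/def2-TZVP, allowing 1.0 kcal/mol, as far as that span reaches from the median; what the margin covers is the shift's spread among the counted steps, not the error of either level.

This step by the rule: 7.1 kcal/mol less 11.8 kcal/mol comes to -4.7 kcal/mol; the calculation at B3LYP-D3(BJ)/def2-TZVP has -4.9 kcal/mol, a gap of 0.2 kcal/mol, inside the margin.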